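Let us look at what sits on the reacting atoms in `Fc1ccc([C:1]([CH:7]=[CH2:3])=[CH2:9])cc1.FC[CH:6]=[O:8]>>FC[C@@H:6]1[CH2:3][CH:7]=[C:1](c2ccc(F)cc2)[CH2:9][O:8]1`. C1 carries the para-fluorophenyl ring, and its neighbours are C9, a methylene end, and C7, which is double-bonded to C3, the other methylene end. The aldehyde carbon C6 carries the fluoromethyl group and is double-bonded to O8. Reading the drawing, we see that C3-C6 forms and C9-O8 forms, so a ring closes. The product ring has six atoms, five carbons and one oxygen. C1-C7 rises to a double bond. C3-C7 drops to a single bond. C1-C9 drops to a single bond. C6-O8 drops to a single bond as well.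

The step drawn here, read from left to right, is a hetero-Diels-Alder reaction of a diene with a heterodienophile.

In the calculation the transition state is exo, and its reacting atoms form a ring of six atoms.

What could we say from the structures alone? The forecaster reasoned that the fluoromethyl group would pull electron density from the carbonyl. That should make this aldehyde somewhat more reactive than a plain alkyl aldehyde. The forecaster expected the aryl group to raise the filled orbital of the diene a little. The forecaster judged that the barrier should be that of an uncatalysed thermal reaction of a carbonyl group. For the reaction energy, the forecaster reasoned that trading two pi bonds for two sigma bonds should release energy. It reasoned that the strong carbonyl pi bond should make that release less than in an all-carbon case.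

So how high is the saddle point? What follows is electronic energy at ωB97M-V/def2-TZVP on geometries from B3LYP-D3(BJ)/def2-SVP in the gas phase, with each barrier counted from the separated molecules, wherever nothing else is named. The calculation finds a 23.1 kcal/mol barrier above the separated molecules, in electronic energy at ωB97M-V/def2-TZVP//B3LYP-D3(BJ)/def2-SVP in the gas phase. As for the barrier, the blind forecast of 24.0 kcal/mol for the barrier in electronic energy above the separated molecules at ωB97M-V/def2-TZVP//B3LYP-D3(BJ)/def2-SVP in the gas phase was 0.9 kcal/mol too high, which counts as a hit.

Now we walk through the kinds of energy for this same saddle point. Zero-point energy brings us to a 25.4 kcal/mol barrier above the separated molecules, in electronic energy with zero-point energy at ωB97M-V/def2-TZVP//B3LYP-D3(BJ)/def2-SVP in the gas phase. The enthalpy of activation is the enthalpy of the saddle point minus that of the separated molecules. On the board that quantity appears as a 24.4 kcal/mol barrier above the separated molecules, in enthalpy at ωB97M-V/def2-TZVP//B3LYP-D3(BJ)/def2-SVP in the gas phase. Free energy then gives a 38.5 kcal/mol barrier above the separated molecules, in free energy (harmonic, 1 atm) at ωB97M-V/def2-TZVP//B3LYP-D3(BJ)/def2-SVP in the gas phase. The low modes get their own treatment, and we arrive at a 39.3 kcal/mol barrier above the separated molecules, in free energy (low modes after Grimme, 1 atm) at ωB97M-V/def2-TZVP//B3LYP-D3(BJ)/def2-SVP in the gas phase. Last comes the standard state, where we write down a 36.6 kcal/mol barrier above the separated molecules, in free energy (harmonic, 1 M) at ωB97M-V/def2-TZVP//B3LYP-D3(BJ)/def2-SVP in the gas phase. Its partner with the treated low modes is a 37.4 kcal/mol barrier above the separated molecules, in free energy (low modes after Grimme, 1 M) at ωB97M-V/def2-TZVP//B3LYP-D3(BJ)/def2-SVP in the gas phase.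

Now we keep the geometries and turn to the level of theory. On the geometries optimised at B3LYP-D3(BJ)/def2-SVP, the saddle point's and those of the minima on both sides, the barrier in electronic energy above the separated molecules in the gas phase comes to 16.5 kcal/mol at B3LYP-D3(BJ)/def2-SVP, 22.3 kcal/mol at B3LYP/6-31G(d), 18.7 kcal/mol at M06-2X/6-31G(d), 23.3 kcal/mol at ωB97X-D/6-311+G(d,p) and 23.1 kcal/mol at ωB97M-V/def2-TZVP. We can read the gaps one at a time. Going from B3LYP-D3(BJ)/def2-SVP to B3LYP/6-31G(d)//B3LYP-D3(BJ)/def2-SVP, in electronic energy in the gas phase, raises the barrier, counted from the separated molecules, by 5.8 kcal/mol. Going from B3LYP-D3(BJ)/def2-SVP to M06-2X/6-31G(d)//B3LYP-D3(BJ)/def2-SVP, in electronic energy in the gas phase, raises the barrier, counted from the separated molecules, by 2.2 kcal/mol. Then going from B3LYP-D3(BJ)/def2-SVP to ωB97X-D/6-311+G(d,p)//B3LYP-D3(BJ)/def2-SVP, in electronic energy in the gas phase, raises the barrier, counted from the separated molecules, by 6.8 kcal/mol.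

Where does the step lead? The path ends with a reaction energy of -28.3 kcal/mol between the minima at the two ends of the path, in electronic energy at ωB97M-V/def2-TZVP//B3LYP-D3(BJ)/def2-SVP in the gas phase. We also note a reaction energy of -27.7 kcal/mol between the minima at the two ends of the path, in electronic energy at B3LYP-D3(BJ)/def2-SVP in the gas phase. The separate molecules give a reaction energy of -30.9 kcal/mol between the separate, relaxed molecules of the two sides, in electronic energy at ωB97M-V/def2-TZVP//B3LYP-D3(BJ)/def2-SVP in the gas phase. The blind forecast of -23.0 kcal/mol for the reaction energy in electronic energy between the separate, relaxed molecules of the two sides at ωB97M-V/def2-TZVP//B3LYP-D3(BJ)/def2-SVP in the gas phase was 7.9 kcal/mol too high.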